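The forecaster could see the structures, the bonds that change, the level and the medium, and it could see no number of the calculation. The reaction as drawn is `COC[SiH2:4][N:6](C)[C:7](C)=[O:8]>>COC[SiH2:4][O:8]/[C:7](C)=[N:6]/C`. The step drawn here, read from left to right, is a 1,3-shift of a silyl group from nitrogen to oxygen. On the left, Si4 carries two hydrogens and a methoxymethyl group and is bonded to N6; N6 also carries a methyl group and is bonded to C7, which bears a second methyl group and the doubly bonded O8. On the right, Si4 is bonded to O8, and N6 is doubly bonded to C7. Si4 keeps its two hydrogens and its methoxymethyl group on both sides. One molecule goes in and one comes out, with nothing lost and nothing gained. Si4-N6 breaks and Si4-O8 forms, while C7-O8 drops to a single bond and N6-C7 rises to a double bond.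

The forecaster pictured a ring of Si4, N6, C7 and O8 on the way across, with Si4 holding partial bonds to both N6 and O8. It reasoned that silicon would tolerate this extra bonding, and that the shift would be accessible for that reason. A silicon centre with only two hydrogens and one carbon group should add to that ease. The ether oxygen might lend weak donation to silicon at the transition state. The methyl groups on N6 and C7 were thought to help N6 accept its new double bond. The forecaster reasoned that poor angles in the ring would work against these aids, and it judged the barrier from that balance. It assumed that a shift of this kind would be balanced in its geometry. It expected both Si4-N6 and Si4-O8 to be stretched at the transition state, with the breaking bond less extended than the forming one. The forecaster concluded that the transition state would be central.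

How high is the climb? Unless something else is named, barriers are counted from the reactant at its lowest located minimum and given in electronic energy, in the gas phase, at ωB97M-V/def2-TZVP//B3LYP-D3(BJ)/def2-SVP. For this step the calculation gives a 14.0 kcal/mol barrier at ωB97M-V/def2-TZVP//B3LYP-D3(BJ)/def2-SVP in the gas phase, in electronic energy, above the reactant at its lowest located minimum. The blind forecast of 22.0 kcal/mol for the barrier in electronic energy above the reactant at its lowest located minimum at ωB97M-V/def2-TZVP//B3LYP-D3(BJ)/def2-SVP in the gas phase was 8.0 kcal/mol too high. The step as a whole comes with a reaction energy of 5.8 kcal/mol at ωB97M-V/def2-TZVP//B3LYP-D3(BJ)/def2-SVP in the gas phase, in electronic energy, between the reactant and the product, each at its lowest located minimum.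

What of the distances? The computed path opens with Si4-N6 measuring 1.80 Å at the reactant end of the path, and the optimised saddle structure has Si4-N6 measuring 2.00 Å at the transition state. The forecast of 2.00 Å for Si4-N6 was exactly right, which counts as a hit. The bond to oxygen appears in that same structure, with Si4-O8 measuring 1.96 Å. The forecast of 2.08 Å for Si4-O8 was 0.12 Å too long, which counts as a hit. The path closes with Si4-O8 measuring 1.72 Å at the product end of the path.

The electronic side of the shift comes next. By bond order is meant the Wiberg bond order in the IAO basis, by charge the IAO charge, at B3LYP-D3(BJ)/def2-SVP. The two bonds to silicon appear as Si4-O8 with a bond order of 0.43 at the transition state and Si4-N6 with a bond order of 0.49. The bridge between the two heteroatoms has N6-C7 with a bond order of 1.51 and C7-O8 with a bond order of 1.32. The migrating silicon has 0.88 e on Si4 at the reactant end of the path and 0.89 e on Si4 at the transition state. The atom it departs from has -0.44 e on N6 at the reactant end of the path and -0.36 e on N6 at the transition state. The atom that receives it has -0.48 e on O8 at the reactant end of the path and -0.52 e on O8 at the transition state.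

How far have the two bonds come? Si4-O8 stands at 55% of its change in bond order, and Si4-N6 stands at 42% of its change in bond order. On average the two forming and breaking bonds stand at 48% of their change in bond order, and the calculation adds a synchronicity of 0.86 at the transition state. Along the path the bonds change in one stage. Now the position of the transition state on the path. The blind forecast that the transition state would be central holds: the saddle point is central.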